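`FC(F)(F)/[CH:2]=[CH:6]/[CH:1]=[CH:4]/COC[CH:7]=[CH2:5]`

Start with what sits where on the starting chain. A trifluoromethyl group hangs on C2, at one end of the conjugated run C2, C6, C1, C4. C4, at the other end, carries a methylene that leads to the ether oxygen, and a second methylene links that oxygen to C7. C7 and C5 make up a vinyl group, with C5 as its bare terminal methylene. The step as drawn is `FC(F)(F)/[CH:2]=[CH:6]/[CH:1]=[CH:4]/COC[CH:7]=[CH2:5]>>FC(F)(F)[C@H:2]1[CH2:5][C@H:7]2COC[C@H:4]2[CH:1]=[CH:6]1`.

As drawn, from left to right, this step is an intramolecular Diels-Alder reaction.

Two bonds form, C4-C7 and C2-C5. C1-C6 rises to a double bond, while C4-C1, C6-C2 and C7-C5 each drop to a single bond. The product as drawn has a six-membered carbon ring carrying the trifluoromethyl group, fused to a five-membered ether ring.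

The forecaster reasoned that the short tether would keep C4 and C7 close, so C4-C7 should form ahead of C2-C5. The forecaster concluded that one transition state would carry the whole change, with a path in one stage and no intermediate. The forecaster judged that the transition state would be central. For the height of the barrier, the forecaster argued that an unactivated terminal alkene and a weakly activating trifluoromethyl group would offer only a small electronic driving force, and it reasoned that the tether would help from the other side.

Now for the path itself. Energies are given in electronic energy at B3LYP-D3(BJ)/def2-SVP in the gas phase and a barrier is counted from the minimum at the reactant end of the path, unless something else is named. By bond order is meant the Wiberg bond order in the IAO basis.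

Where does the transition state lie? The transition state is reached at 45% of the stretch of the path in which the bonds change. The two bonds to look at there are C4-C7 and C2-C5: 45% into the stretch of the path in which the bonds change, the electronic energy at B3LYP-D3(BJ)/def2-SVP in the gas phase stands at 16.3 kcal/mol above the minimum at the reactant end of the path; C4-C7 is 2.28 Å long (bond order 0.31), C2-C5 is 2.24 Å long (0.36). For the height of this pass, the calculation gives a barrier of 21.7 kcal/mol in electronic energy above the minimum at the reactant end of the path at ωB97M-V/def2-TZVP//B3LYP-D3(BJ)/def2-SVP in the gas phase, beside a barrier of 16.3 kcal/mol in electronic energy above the minimum at the reactant end of the path at B3LYP-D3(BJ)/def2-SVP in the gas phase. The blind forecast of 25.0 kcal/mol for the barrier in electronic energy above the minimum at the reactant end of the path at B3LYP-D3(BJ)/def2-SVP in the gas phase proved 8.7 kcal/mol too high. As for the position of the saddle point, the blind forecast that the transition state would be central does not hold: early or late is judged here by the bond orders: on average the two forming bonds have come 34% of their way at the transition state (early under 40%, late over 60%), which makes it early; the place on the way, in per cent of the stretch, is a second measure.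

How do C2-C5 and C4-C7 stand against each other at the transition state? At the transition state, C2-C5 and C4-C7 are about equally far along. C4-C7 reaches half of its change at 57% of the stretch of the path in which the bonds change, and C2-C5 reaches half of its change at 54% of that stretch. On the sequence, the blind forecast that C4-C7 would change before C2-C5 along the path stays open: the calculation does not settle it. The forecast that the path would run in one stage holds: along the path the bonds change in one stage.

Then C4-C7 and C2-C5 are the bonds to look at again: 77% into the stretch of the path in which the bonds change, the electronic energy at B3LYP-D3(BJ)/def2-SVP in the gas phase stands at 2.6 kcal/mol below the minimum at the reactant end of the path; C4-C7 is 1.93 Å long (bond order 0.77), C2-C5 is 1.88 Å long (0.82). At 77% of that stretch the path is not yet at its end: the energy there lies 39.5 kcal/mol above the minimum at the product end of the path. Overall the step shows a reaction energy that comes to -42.1 kcal/mol in electronic energy between the minima at the two ends of the path at B3LYP-D3(BJ)/def2-SVP in the gas phase.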